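Given `C[S@:3](=O)[O:2][CH2:6][C:7](Cl)=[CH2:8]>>C[S@@:3](=O)([CH2:8][C:7](Cl)=[CH2:6])=[O:2]`, with C8-S3 to be made and C6-O2 to be broken, what is each molecule, and what else changes between the two sides?

As drawn, from left to right, this step is a [2,3] rearrangement of an allyl sulfinate to an allyl sulfone.

On the left stands the sulfinate `[CH2:8]=[C:7](Cl)[CH2:6][O:2][S@:3](C)=O`. Its sulfur, S3, carries a methyl group, one doubly bonded oxygen and O2, which links it by single bonds to the methylene carbon C6. C6 is joined to C7, which bears the chlorine and a double bond to the terminal methylene carbon C8. On the right stands the sulfone `[CH2:6]=[C:7](Cl)[CH2:8][S:3](C)(=O)=[O:2]`. Here S3 carries the methyl group, two doubly bonded oxygens, one of them O2, and C8. The new bond C8-S3 joins the sulfur to the other end of the chlorinated allyl unit, and C6-O2 is lost. O2-S3 rises to a double bond. C8-C7 drops to a single bond, and C7-C6 rises to a double bond. C6 is the terminal methylene carbon of the sulfone.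

Electronic energies in the gas phase are used throughout; both levels are run on one set of geometries, from B3LYP-D3(BJ)/def2-SVP; each reaction energy is taken between the reactant and the product, each at its lowest located minimum. This step's reaction energy reads -8.6 kcal/mol at M06-2X/def2-TZVP and -10.9 kcal/mol at ωB97M-V/def2-TZVP: a shift of -2.3 kcal/mol. In this class, with 97 steps counted, the median shift is -2.1 kcal/mol and eight of ten fall between -2.4 kcal/mol and -1.8 kcal/mol; this step, one of those counted, lies inside that span. For a further step of this class, the estimate of the reaction energy at ωB97M-V/def2-TZVP is the value at M06-2X/def2-TZVP less 2.1 kcal/mol, with a margin of 0.3 kcal/mol, that span's farthest reach from its median; what the margin covers is the shift's spread among the counted steps, not the error of either level. On this step: -8.6 kcal/mol less 2.1 kcal/mol gives -10.7 kcal/mol, where ωB97M-V/def2-TZVP gives -10.9 kcal/mol; the difference, 0.2 kcal/mol, is inside the margin.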